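Student: How does the three-atom chain on the left join the double bond of the ring, and what does the path look like on the way?

Tutor: Take it slowly, and start at the reactant end of the path, where every bond is still as the left side of the drawing has it. The reaction as drawn is `[CH:5]#[N+:6][O-:8].CO[C:9]1=[CH:3]CCCC1>>CO[C@@:9]12CCCC[C@@H:3]1[O:8][N:6]=[CH:5]2`. Read the two molecules one at a time. One of them, `[CH:5]#[N+:6][O-:8]`, is a chain of three heavy atoms: C5 carries one hydrogen and a triple bond to N6, N6 carries the formal positive charge, and O8 at the other end carries the formal negative charge. The other, `CO[C:9]1=[CH:3]CCCC1`, is a six-membered ring. Its double bond joins C9 to C3; C9 also carries the methoxy group, C3 carries one hydrogen, and the remaining four ring atoms are methylene groups.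

As drawn, from left to right, this step is a 1,3-dipolar cycloaddition of a nitrile oxide to an alkene.

Now read the right side. The product, `CO[C@@:9]12CCCC[C@@H:3]1[O:8][N:6]=[CH:5]2`, has a five-membered ring fused to the six-membered one. The new ring holds C5, N6, O8, C3 and C9. C5 is now bonded to C9, the carbon with the methoxy group, and O8 is now bonded to C3, the carbon with the hydrogen. So two bonds form, C5-C9 and O8-C3. In the same drawing C9-C3 drops to a single bond, C5-N6 is drawn as a double bond, and the formal charges on N6 and O8 are gone.

The drawing tells us which bonds change; the energy along the way has to come from the calculation. Two conventions are needed before any number. Unless something else is named, an energy here is an electronic energy at B3LYP-D3(BJ)/def2-SVP in the gas phase, and a barrier is counted from the complex of the two partners. The bond orders are of Wiberg's kind, in the IAO basis and the charges are IAO charges.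

Watch the pair C5 and C9 and the pair O8 and C3, the atoms of the two new bonds: at 24% of the stretch of the path in which the bonds change the electronic energy at B3LYP-D3(BJ)/def2-SVP in the gas phase is 21.3 kcal/mol above the complex of the two partners, with C5-C9 at 2.20 Å (bond order 0.26), O8-C3 at 2.44 Å (0.17).

How high is the barrier? The calculation gives a 21.9 kcal/mol barrier in electronic energy above the complex of the two partners at B3LYP-D3(BJ)/def2-SVP in the gas phase. Beside it stands a 24.6 kcal/mol barrier in electronic energy above the complex of the two partners at ωB97M-V/def2-TZVP//B3LYP-D3(BJ)/def2-SVP in the gas phase.

Where does the transition state lie? The transition state lies at 30% of the stretch of the path in which the bonds change. Judged by how far the bond changes have come, the transition state is early. The path has a single stage.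

Stay with C5-C9 and O8-C3 and go on along the path: at 99% of the stretch of the path in which the bonds change the electronic energy at B3LYP-D3(BJ)/def2-SVP in the gas phase is 20.3 kcal/mol below the complex of the two partners, with C5-C9 at 1.53 Å (bond order 0.95), O8-C3 at 1.64 Å (0.83). The point at 99% of that stretch is not the path's end: its energy stands 10.0 kcal/mol above the minimum at the product end of the path. In the calculation, the step has a -30.3 kcal/mol reaction energy in electronic energy between the minima at the two ends of the path at B3LYP-D3(BJ)/def2-SVP in the gas phase. On the same geometries the more reliable ωB97M-V/def2-TZVP gives this step a reaction energy of -39.7 kcal/mol.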